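`C=CC[N+:5](=[CH2:8])[O-:9].CN(C)C(=O)[CH:2]=[CH2:3]`

What does one group on C2 do to the barrier of a ring closure between a dipole and an alkene? The case is a pair of reactions. The dimethylcarbamoyl member runs as `C=CC[N+:5](=[CH2:8])[O-:9].CN(C)C(=O)[CH:2]=[CH2:3]>>C=CC[N:5]1[CH2:8][CH2:3][C@H:2](C(=O)N(C)C)[O:9]1`, and the propyl member runs as `C=CC[N+:5](=[CH2:8])[O-:9].CCC[CH:2]=[CH2:3]>>C=CC[N:5]1[CH2:8][CH2:3][C@@H:2](CCC)[O:9]1`. The dipole `C=CC[N+:5](=[CH2:8])[O-:9]` is the same in both, and only the alkene differs: `[CH2:3]=[CH:2]C(=O)N(C)C` in the one, `[CH2:3]=[CH:2]CCC` in the other. In each member two bonds form, C8-C3 and O9-C2, and the ring drawn in the product holds N5, C8, C3, C2 and O9. The side chain on N5 takes no part in the drawn change. The varied group stands on C2, a reacting atom that takes up a new bond to O9, and C3, the direct neighbour of C2, takes up the other new bond to C8. What barrier does each group come to?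

Throughout, unless something else is named, barriers are counted from the separated molecules and given in electronic energy, in the gas phase, at ωB97M-V/def2-TZVP//B3LYP-D3(BJ)/def2-SVP. Going from the dimethylcarbamoyl member to the propyl member raises the barrier in electronic energy above the separated molecules at ωB97M-V/def2-TZVP//B3LYP-D3(BJ)/def2-SVP in the gas phase by 5.7 kcal/mol, from 4.9 kcal/mol to 10.6 kcal/mol.

Now the transition states, one member beside the other. In what follows, bond orders are Wiberg bond orders in the IAO basis and charges are IAO charges, at B3LYP-D3(BJ)/def2-SVP. The dimethylcarbamoyl member passes through an exo transition state with its amide carbonyl group s-cis to the reacting C2-C3 double bond, the propyl member through an exo transition state, and in each the reacting atoms form a ring of five atoms. The transition state is early in both members. How far has each new bond come in the two members? The new bond at the changed atom is O9-C2, the place to begin. For this bond and for the dipole atoms C8 and O9, the two members are about the same in the share of its change in bond order that O9-C2 has made, the charge on C8 and the charge on O9, all at the transition state. The other new bond, C8-C3, closes at the neighbour of the changed atom. The share of its change in bond order that C8-C3 has made at the transition state of the propyl member, 39%, is smaller than that at the transition state of the dimethylcarbamoyl member, 45%.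

Where does the step end in each member? At the end of the path, the reaction energy in electronic energy between the separate, relaxed molecules of the two sides at ωB97M-V/def2-TZVP//B3LYP-D3(BJ)/def2-SVP in the gas phase for the dimethylcarbamoyl member, -36.8 kcal/mol, and that for the propyl member, -37.4 kcal/mol, are about the same. To weigh how far the effect hangs on the method, note that the barrier in electronic energy above the separated molecules at B3LYP-D3(BJ)/def2-SVP in the gas phase for the dimethylcarbamoyl member, -1.0 kcal/mol, is lower than that for the propyl member, 5.7 kcal/mol.

Back at the transition states, what charge sits on the two alkene carbons? On C2, the atom that bears the varied group, the charge on C2 at the transition state of the propyl member, -0.07 e, is more positive than that at the transition state of the dimethylcarbamoyl member, -0.16 e. On C3, the atom beside it, the charge on C3 at the transition state of the dimethylcarbamoyl member, -0.28 e, is more positive than that at the transition state of the propyl member, -0.33 e. Does the charge on C3 at the transition state go along with the barrier in this pair?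

In this pair the lower barrier in electronic energy above the separated molecules at ωB97M-V/def2-TZVP//B3LYP-D3(BJ)/def2-SVP in the gas phase goes with the less negative charge on C3 at the transition state.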